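What barrier does this step have, and what margin do I keep when I estimate a further step of its class?

Start with what sits on the reacting atoms in the drawing, `[CH:2]#[N+:5][CH2-:6].COc1cccc([C:1]#[CH:7])c1>>COc1cccc([C:1]2=[CH:7][CH2:6][N:5]=[CH:2]2)c1`. In the alkyne, the triple bond C1-C7 stands at the end of a chain: C1 carries a benzene ring with a methoxy group meta to it, and C7 carries one hydrogen. In the ylide the atoms run C2, N5, C6. C2 carries one hydrogen and is triple-bonded to N5, N5 bears the formal positive charge, and C6 is a methylene end with the formal negative charge.

The step drawn here, read from left to right, is a 1,3-dipolar cycloaddition of a nitrile ylide to an alkyne.

Two bonds form, one at each end of the ylide: the new bond C2-C1 ties C2 to the alkyne carbon that holds the benzene ring, and the new bond C6-C7 ties the methylene end to the alkyne carbon that holds the hydrogen. What is new in the product is a five-membered ring of C1, C7, C6, N5 and C2: C1-C7 is its carbon-carbon double bond, the triple bond of the ylide has become its carbon-nitrogen double bond, and neither N5 nor C6 bears a formal charge.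

In this class two molecules meet at the saddle point; level, geometries and harmonic frequencies: B3LYP-D3(BJ)/def2-SVP; ideal gases, 298.15 K, 1 atm each; barriers count from the separated molecules. Zero-point energy, thermal enthalpy and entropy all change on the way up; the first two changes, and minus the temperature times the third, make the electronic barrier a free energy of activation. A correction of +11.4 kcal/mol leads from this step's barrier of 7.3 kcal/mol in electronic energy to 18.7 kcal/mol in free energy. The entropy term alone comes to +10.9 kcal/mol: at the saddle point two molecules move as one unit, and free motion has turned into vibration. Over 167 counted steps of the class: a median correction of +12.6 kcal/mol, +11.6 kcal/mol to +13.7 kcal/mol for four in five; this step's correction lies under that range. For a further step of the class: its electronic barrier plus 12.6 kcal/mol, margin 1.1 kcal/mol: enough in at least four of five counted steps. On this step the rule predicts 19.9 kcal/mol, the calculation finds 18.7 kcal/mol, 1.2 kcal/mol away, outside the margin.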